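`CC(=O)O/[CH:5]=[CH:3]\[CH:4]=[CH2:1].FC(F)[CH:7]=[O:9]`

The ring where the bonds change has six atoms: C1, C4, C3 and C5 from one partner, C7 and O9 from the other. The step as drawn is `CC(=O)O/[CH:5]=[CH:3]\[CH:4]=[CH2:1].FC(F)[CH:7]=[O:9]>>CC(=O)O[C@@H:5]1[CH:3]=[CH:4][CH2:1][C@@H:7](C(F)F)[O:9]1`. The step drawn here, read from left to right, is a hetero-Diels-Alder reaction of a diene with a heterodienophile. Reading the two sides against each other, C1-C7 forms and C5-O9 forms. C4-C3 rises to a double bond, C1-C4 drops to a single bond, C3-C5 drops to a single bond, and C7-O9 drops to a single bond. The transition state is endo, with the difluoromethyl group on C7 as the reference group.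

The open questions for these notes: how high is the saddle point, above what exactly, and how far does that number move with the level and with a solvent continuum?

For the conventions, energies are given in electronic energy at ωB97M-V/def2-TZVP//B3LYP-D3(BJ)/def2-SVP in the gas phase and a barrier is counted from the separated molecules, unless something else is named. For this saddle point the calculation gives a barrier of 19.1 kcal/mol at ωB97M-V/def2-TZVP//B3LYP-D3(BJ)/def2-SVP in the gas phase, in electronic energy, above the separated molecules.

That is one correct number among several, so the starting point comes next. The same saddle point also has a barrier of 20.5 kcal/mol at ωB97M-V/def2-TZVP//B3LYP-D3(BJ)/def2-SVP in the gas phase, in electronic energy, above the complex of the two partners.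

Same question for the level that built the geometries. Counted from the complex of the two partners the barrier in electronic energy at B3LYP-D3(BJ)/def2-SVP in the gas phase is 4.9 kcal/mol higher than counted from the separated molecules. Keep basis-set superposition in mind: with a double-zeta basis, partners that sit close use each other's basis functions, so the complex and the saddle point both come out a few kcal/mol too low relative to the separated molecules.

Now the level. Hold the structures fixed and swap only the way the energy is evaluated: keeping the structures of the saddle point and of the minima on both sides as B3LYP-D3(BJ)/def2-SVP gave them, the barrier in electronic energy above the separated molecules in the gas phase is 12.4 kcal/mol at B3LYP-D3(BJ)/def2-SVP, 18.4 kcal/mol at B3LYP-D3(BJ)/def2-TZVP, 17.0 kcal/mol at M06-2X/6-311+G(d,p), 15.8 kcal/mol at ωB97X-D/def2-SVP and 19.1 kcal/mol at ωB97M-V/def2-TZVP. Then the shifts, one change at a time. Change only the basis, and with B3LYP-D3(BJ)/def2-SVP as the reference, B3LYP-D3(BJ)/def2-TZVP//B3LYP-D3(BJ)/def2-SVP gives a barrier, counted from the separated molecules, that is 6.0 kcal/mol higher, in electronic energy in the gas phase. Change the functional and the basis, and with B3LYP-D3(BJ)/def2-SVP as the reference, M06-2X/6-311+G(d,p)//B3LYP-D3(BJ)/def2-SVP gives a barrier, counted from the separated molecules, that is 4.6 kcal/mol higher, in electronic energy in the gas phase. Change the functional alone, and with B3LYP-D3(BJ)/def2-SVP as the reference, ωB97X-D/def2-SVP//B3LYP-D3(BJ)/def2-SVP gives a barrier, counted from the separated molecules, that is 3.4 kcal/mol higher, in electronic energy in the gas phase.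

Solvent comes last, as two pairs of continuum models. For the first solvent, going from the gas phase to a conductor-like polarizable continuum model of acetonitrile at B3LYP-D3(BJ)/def2-SVP, in electronic energy, moves the barrier, counted from the separated molecules, by 0.4 kcal/mol: the two values count as about the same; going from the gas phase to the SMD (solvation model based on density) continuum model of acetonitrile at B3LYP-D3(BJ)/def2-SVP, in electronic energy, moves the barrier, counted from the separated molecules, by 0.2 kcal/mol: the two values count as about the same. For the second solvent, going from the gas phase to a conductor-like polarizable continuum model of toluene at B3LYP-D3(BJ)/def2-SVP, in electronic energy, moves the barrier, counted from the separated molecules, by 0.3 kcal/mol: the two values count as about the same; going from the gas phase to the SMD (solvation model based on density) continuum model of toluene at B3LYP-D3(BJ)/def2-SVP, in electronic energy, moves the barrier, counted from the separated molecules, by 0.1 kcal/mol: the two values count as about the same.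

Where does the step lead? The drawn product is a six-membered ring holding O9, with C5 bearing the ester oxygen and C7 bearing the difluoromethyl group. The step has a -32.4 kcal/mol reaction energy at ωB97M-V/def2-TZVP//B3LYP-D3(BJ)/def2-SVP in the gas phase, in electronic energy, between the minima at the two ends of the path. It also has a -28.2 kcal/mol reaction energy at B3LYP-D3(BJ)/def2-SVP in the gas phase, in electronic energy, between the minima at the two ends of the path.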